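A: Read the reactant `[H]/N=[C:2](\[CH:6]=O)[C:8](C=O)=[CH2:7]` as drawn. C2 is the imine carbon; it bears the formyl carbon C6 and is bonded to C8. C8 carries a second formyl group and a double bond to the terminal methylene carbon C7.

B: And the product?

A: `N=[C:2]=[C:8](C=O)[CH2:7][CH:6]=O`. The formyl group stands on C7 there. Set the two pictures side by side: C6-C7 forms and C2-C6 breaks. In the backbone, C2-C8 rises to a double bond and C8-C7 drops to a single bond. The nitrogen, C2 and C8 are drawn as a cumulated unit in the product.

B: The reacting atoms C2, C6, C7 and C8 make a ring of four at the saddle point. What would one expect from the structures alone?

A: The forecaster reasoned that an acyl group could bridge both termini through its carbonyl. It thought the formyl group on C8 should stabilise the backbone and bring the barrier down. The forecaster judged that breaking a carbon-carbon bond while making a cumulene would nonetheless cost something.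

B: And the geometry?

A: Both partial bonds were expected to be long, with C6 roughly equidistant from C2 and C7. The forecaster assumed the step would not run downhill, so it expected the forming bond to have gained a smaller share than the breaking bond had given up. It guessed the breaking bond would be the shorter of the two partial bonds.

B: What does the saddle point show, then?

A: On the two distances the calculation gives this comparison: C2-C6 at the transition state, 2.01 Å, is shorter than C6-C7, 2.05 Å. On the forming bond, the blind forecast of 2.25 Å for C6-C7 at the transition state came out 0.20 Å too long. On the breaking bond, the forecast of 2.15 Å for C2-C6 came out 0.14 Å too long, which counts as a hit.

B: Distances alone do not say how far each bond has changed. What is the yardstick?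

A: In what comes next, charges are IAO charges and bond orders are Wiberg bond orders in the IAO basis, at B3LYP-D3(BJ)/def2-SVP on the data set's geometries. The calculation gives C6-C7 with a bond order of 0.43 at the transition state and C2-C6 with a bond order of 0.37. In shares of the change: C6-C7 has made 43% of its change in bond order, and C2-C6 has made 62% of its change in bond order. On the two changing bonds: the blind forecast that C2-C6 would be further along than C6-C7 at the transition state holds: C2-C6 is further along than C6-C7 at the transition state.

B: What of the backbone?

A: The calculation finds C2-C8 with a bond order of 1.22 at the transition state and C8-C7 with a bond order of 1.23.

B: Which side does the saddle point look like?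

A: By the calculation, on average the two forming and breaking bonds stand at 52% of their change in bond order, and the transition state is central.

B: Where does the charge stand on the migrating carbon and its two partners?

A: The calculation puts C6 with a charge of 0.21 e at the transition state, C2 with a charge of 0.13 e and C7 with a charge of -0.36 e.

B: Now the energies. What is the convention?

A: For all of them, barriers are counted from the reactant as the data set optimised it on its own; unless something else is named they are given in electronic energy, in the gas phase, at B3LYP-D3/TZVP. The RGD1 data set gives the energies, at B3LYP-D3/TZVP; ours, on the set's geometries, are the bond orders and charges, at B3LYP-D3(BJ)/def2-SVP; the set assigned the saddle point to this reaction with a trained classifier, and it reports no path followed from it at a DFT level.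

B: How high is the barrier?

A: The calculation gives a barrier in electronic energy at B3LYP-D3/TZVP in the gas phase (above the reactant as the data set optimised it on its own) that comes to 69.8 kcal/mol. On that height, the blind forecast of 35.0 kcal/mol for the barrier in electronic energy at B3LYP-D3/TZVP in the gas phase (above the reactant as the data set optimised it on its own) came out 34.8 kcal/mol too low.

B: How do the two sides compare?

A: The calculation gives a -2.9 kcal/mol reaction energy in electronic energy at B3LYP-D3/TZVP in the gas phase (between the molecules of the two sides, each as the data set optimised it on its own).

B: And the way back?

A: For the back reaction the calculation gives a reverse barrier of 72.7 kcal/mol in electronic energy at B3LYP-D3/TZVP in the gas phase (above the product as the data set optimised it on its own).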